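Start at the reactant end of the path, where no bond has started to change and the two molecules are still separate. One is the nitrile imine `ClC#[N+][N-]c1ccccc1`, the other the alkene `C=CCC#N`, and the product they give is `N#CC[C@@H]1CN(c2ccccc2)N=C1Cl`. With labels on the reacting atoms, the whole step is `Cl[C:3]#[N+:2][N-:5]c1ccccc1.N#CC[CH:4]=[CH2:6]>>N#CC[C@H:4]1[C:3](Cl)=[N:2][N:5](c2ccccc2)[CH2:6]1`. As drawn, from left to right, this step is a 1,3-dipolar cycloaddition of a nitrile imine to an alkene.

Nitrile imine first. Its reacting chain has three atoms, C3, N2 and N5, in that order. C3 is the carbon end: it carries a chlorine and a triple bond to N2, and nothing else. N2 stands in the middle with a formal plus charge and no substituent. N5 is the nitrogen end, with a formal minus charge, and it carries a phenyl group.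

Now the alkene. The double bond runs between C4 and C6. C6 is a bare methylene end, with two hydrogens and no other group. C4 carries one hydrogen and a methylene that in turn bears the cyano group, so the cyano group stands one carbon away from C4, not on it.

Then the bonds. Two new bonds form in this step: C3-C4 joins the chlorine-bearing carbon to the substituted alkene carbon, and N5-C6 joins the phenyl-bearing nitrogen to the methylene end. As drawn, no bond breaks. C4-C6 drops to a single bond. N2-N5 is drawn single on both sides.

The product has one new ring, and it is five-membered. Going round it: C3, N2, N5, C6, C4 and back to C3. In that ring C3 keeps its chlorine and has a double bond to N2. N5 keeps its phenyl group and has three single bonds, with no formal charge on it or on N2. C4 keeps its hydrogen and the side chain ending in the cyano group, and it is the one stereocentre of the product as drawn. C6 is a ring methylene between N5 and C4. The phenyl group, the chlorine and the cyano group all stay attached where they began.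

A bond's progress is the share made of its change in Wiberg bond order from end to end of the path; the energies, electronic, in the gas phase, at B3LYP-D3(BJ)/def2-SVP, count from the complex of the two partners. This step's barrier is 6.0 kcal/mol and its reaction energy -62.3 kcal/mol. At the saddle point C3-C4 measures 2.37 Å (bond order 0.21) and N5-C6 measures 2.49 Å (bond order 0.17). There the two forming bonds have come 19% of their way on the mean; in its class, 273 steps computed alike, the median is 23% and eight of ten lie between 19% and 26%: this step lies at the lower edge of that span, within a point of its end. Up to a reaction energy of -56.0 kcal/mol, their median, these steps make up the more downhill half, with saddle points at a median of 22%; the other half at 25%: in this class the bonds have come less far at the saddle points of the more downhill steps; this step is of the more downhill half. Three classes, computed alike and ordered by their median reaction energies, each with that median and, behind it, the median of how far the bonds have come at its saddle points: this step's class, 273 steps: -56.0 kcal/mol, 23%; a 1,3-dipolar cycloaddition of an azimine to an alkene, 45 steps: -26.9 kcal/mol, 39%; an electrocyclic ring opening of a cyclobutenone to a vinylketene, 632 steps: -1.5 kcal/mol, 59%. In this step's class the bonds have come within 4 points of the class's median in eight of ten or more of the steps: so much to allow for on a next step of the class; less far the more downhill that next step is.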